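How far has the ring closure come at the saddle point of this step?

The reaction as drawn is `c1csc([C:1]#[N+:6][O-:9])c1.O=C/[CH:3]=[CH:5]/C(F)(F)F>>O=C[C@@H:3]1[O:9][N:6]=[C:1](c2cccs2)[C@H:5]1C(F)(F)F`.

The step drawn here, read from left to right, is a 1,3-dipolar cycloaddition of a nitrile oxide to an alkene.

Partner A is `[O-:9][N+:6]#[C:1]c1cccs1`, which bears C1, N6 and O9, and partner B is `O=C/[CH:3]=[CH:5]/C(F)(F)F`, which bears C3 and C5. In partner A, C1 carries the thiophene ring and is drawn with a triple bond to N6, and N6 bears O9, which holds the negative formal charge. In partner B, a double bond joins C3 and C5; C3 carries the aldehyde group and C5 the trifluoromethyl group.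

Which bonds have to change? Two bonds form, C1-C5 and O9-C3, so a five-membered ring closes through C1, N6, O9, C3 and C5. C5-C3 drops to a single bond, and C1-N6 is drawn double in the product. Each group stays on its own carbon.

In which direction can electrons pass between the partners? The frontier orbitals speak to that: the gap from the HOMO of partner A to the LUMO of partner B at B3LYP-D3(BJ)/def2-SVP, 3.5 eV, is smaller than the gap from the HOMO of partner B to the LUMO of partner A at B3LYP-D3(BJ)/def2-SVP, 6.0 eV.

What does the saddle point look like? The reacting atoms form a ring of five atoms there, and the carbonyl group on C3 is s-cis. The optimised structure has C1-C5 at 2.17 Å and O9-C3 at 2.27 Å at the transition state. The product end has a C1-C5 distance of 1.52 Å at the product end of the path and an O9-C3 distance of 1.44 Å.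

How much bonding do those distances carry? Charges are IAO charges and bond orders are Wiberg bond orders in the IAO basis, at B3LYP-D3(BJ)/def2-SVP. The structure has a C1-C5 bond order of 0.32 at the transition state and an O9-C3 bond order of 0.22. In the old framework, the calculation has a C1-N6 bond order of 2.03, a C5-C3 bond order of 1.54 and an O9-N6 bond order of 1.42.

Where on the path does this point lie? C1-C5 has made 32% of its change in bond order, and O9-C3 has made 23% of its change in bond order. The two forming bonds have made 28% of their change in bond order on average. Accordingly, the saddle point is early.

Does anything stand between the two ends? The path runs in one stage.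

How high is the climb to that single saddle point? The setting, unless another is named: free energy (low modes after Grimme, 1 M), ωB97M-V/def2-TZVP//B3LYP-D3(BJ)/def2-SVP, the gas phase, with a barrier measured from the complex of the two partners. The climb comes out as a 16.6 kcal/mol barrier in free energy (low modes after Grimme, 1 M) above the complex of the two partners at ωB97M-V/def2-TZVP//B3LYP-D3(BJ)/def2-SVP in the gas phase.

What does it cost, in electronic energy, to bend each partner into its shape at the saddle point? The electronic distortion energy of partner A at B3LYP-D3(BJ)/def2-SVP in the gas phase, 18.1 kcal/mol, is larger than that of partner B, 7.3 kcal/mol. Bringing in the attraction between the bent partners, the 18.1 kcal/mol of electronic energy to distort partner A, the 7.3 kcal/mol of electronic energy to distort partner B and the electronic interaction energy of -21.2 kcal/mol between them add up to the barrier of 4.2 kcal/mol in electronic energy above the separated molecules at B3LYP-D3(BJ)/def2-SVP in the gas phase.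

Where does the step end? The path closes with a reaction energy of -38.2 kcal/mol in free energy (low modes after Grimme, 1 M) between the minima at the two ends of the path at ωB97M-V/def2-TZVP//B3LYP-D3(BJ)/def2-SVP in the gas phase.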